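`O=[C:2]=[CH:3]Cl.C1CO[CH:9]=[CH:8]C1`

Two bonds have to be made in this step: C3-C8 forms and C2-C9 forms, and nothing is broken outright. The partners are the chloroketene `O=[C:2]=[CH:3]Cl` and the cyclic enol ether `C1CO[CH:9]=[CH:8]C1`. In the ketene, C2 carries the oxygen and is doubly bonded to C3, which bears the chlorine and one hydrogen. In the six-membered ring of the second molecule, C9 is the alkene carbon attached to the ring oxygen and C8 is its neighbour on the carbon side. As the new bonds close, C3-C2 drops to a single bond and C9-C8 drops to a single bond. The product `O=[C:2]1[C@H:3](Cl)[C@H:8]2CCCO[C@@H:9]12` is a cyclobutanone made of C2, C3, C8 and C9, fused to the oxygen-containing six-membered ring along the bond between C8 and C9, with three stereocentres at C3, C8 and C9.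

The saddle point and the minima on both sides were optimised at B3LYP-D3(BJ)/def2-SVP; every other level discussed below is a single point on those structures. Two questions then stay open for a case of this kind. How high is the barrier at the level of the optimisation, and by how much does that number differ when another level is applied to the same stationary points? What part of it belongs to the dispersion term?

A convention is needed at this point: barriers are counted from the separated molecules; unless something else is named they are given in electronic energy, in the gas phase, at B3LYP-D3(BJ)/def2-SVP.

The dispersion term can be isolated directly: at B3LYP-D3(BJ)/def2-SVP, in electronic energy, the D3(BJ) dispersion term lowers the barrier, counted from the separated molecules, by 6.4 kcal/mol. The remaining levels are taken by name, one after another. For the Minnesota level with the Pople basis, set against B3LYP-D3(BJ)/def2-SVP, M06-2X/6-311+G(d,p)//B3LYP-D3(BJ)/def2-SVP raises the barrier, counted from the separated molecules, by 3.7 kcal/mol, both in electronic energy in the gas phase. With the triple-zeta Karlsruhe basis, set against B3LYP-D3(BJ)/def2-SVP, M06-2X/def2-TZVP//B3LYP-D3(BJ)/def2-SVP raises the barrier, counted from the separated molecules, by 5.5 kcal/mol, both in electronic energy in the gas phase. For the range-separated level, set against B3LYP-D3(BJ)/def2-SVP, ωB97X-D/6-311+G(d,p)//B3LYP-D3(BJ)/def2-SVP raises the barrier, counted from the separated molecules, by 3.4 kcal/mol, both in electronic energy in the gas phase.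

What these shifts show is limited to these levels and this one saddle point; no ranking of the levels is implied, and nothing is said here about free energy or about any other medium.

The barriers themselves can now be set side by side in one statement: with the saddle point and the minima on both sides kept as optimised at B3LYP-D3(BJ)/def2-SVP, the barrier in electronic energy above the separated molecules in the gas phase comes to 18.1 kcal/mol at B3LYP-D3(BJ)/def2-SVP, 24.4 kcal/mol at B3LYP/def2-SVP, 21.8 kcal/mol at M06-2X/6-311+G(d,p), 23.5 kcal/mol at M06-2X/def2-TZVP and 21.4 kcal/mol at ωB97X-D/6-311+G(d,p).

The other side of the step is the energy of ring closure. The starting value for the cyclobutanone is a -27.1 kcal/mol reaction energy in electronic energy between the separate, relaxed molecules of the two sides at B3LYP-D3(BJ)/def2-SVP in the gas phase. Leaving out the dispersion term yields a -20.8 kcal/mol reaction energy in electronic energy between the separate, relaxed molecules of the two sides at B3LYP/def2-SVP//B3LYP-D3(BJ)/def2-SVP in the gas phase. The two Minnesota single points return a -28.7 kcal/mol reaction energy in electronic energy between the separate, relaxed molecules of the two sides at M06-2X/6-311+G(d,p)//B3LYP-D3(BJ)/def2-SVP in the gas phase and a -25.2 kcal/mol reaction energy in electronic energy between the separate, relaxed molecules of the two sides at M06-2X/def2-TZVP//B3LYP-D3(BJ)/def2-SVP in the gas phase. The series closes with a -30.6 kcal/mol reaction energy in electronic energy between the separate, relaxed molecules of the two sides at ωB97X-D/6-311+G(d,p)//B3LYP-D3(BJ)/def2-SVP in the gas phase.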